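`CC[S@@:1](=O)[O:5][CH2:4][CH:6]=[CH2:3]`

An ethyl group, a doubly bonded oxygen and O5 sit on sulfur S1 in the reactant `CC[S@@:1](=O)[O:5][CH2:4][CH:6]=[CH2:3]`, and O5 carries the allyl chain of C4, C6 and C3; the product is `CC[S@:1](=O)([CH2:3][CH:6]=[CH2:4])=[O:5]`.

The step drawn here, read from left to right, is a [2,3] rearrangement of an allyl sulfinate to an allyl sulfone.

What is each molecule? The reactant is allyl ethanesulfinate, an ester in which O5 joins S1 to the methylene carbon C4. C6 bears one hydrogen, and C3 is the methylene end of the carbon-carbon double bond. The product is allyl ethyl sulfone, whose sulfur carries two doubly bonded oxygens and the chain directly.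

Which bonds are new, and which are gone? C3-S1 forms, and C4-O5 breaks.

What happens to the bonds between the atoms that stay joined? C3-C6 drops to a single bond, C6-C4 rises to a double bond, and O5-S1 rises to a double bond.

What sits at the chain's ends on the product side? C3 is a methylene carbon bonded to sulfur, and C4 is the methylene end of the new double bond.

Both levels are run on one set of geometries, from B3LYP-D3(BJ)/def2-SVP; reaction energies are differences between the reactant and the product, each at its lowest located minimum; the energies are electronic, in the gas phase.

The reaction energy of this step is 1.6 kcal/mol at B3LYP-D3(BJ)/def2-SVP, -13.1 kcal/mol at ωB97M-V/def2-TZVP: the reaction energy shifts by -14.7 kcal/mol; the reaction energy's sign turns between the two levels.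

In this class, with 97 steps counted, the median shift is -14.6 kcal/mol and eight of ten fall between -15.5 kcal/mol and -13.5 kcal/mol; this step, one of those counted, lies inside that span.

As to a further step of the class, the estimate of the reaction energy at ωB97M-V/def2-TZVP is the value at B3LYP-D3(BJ)/def2-SVP less 14.6 kcal/mol, allowing 1.1 kcal/mol, as far as that span reaches from the median; it is the shift's spread that the margin measures: how near either level comes to the true value is another matter.

This step by the rule: 1.6 kcal/mol less 14.6 kcal/mol comes to -13.0 kcal/mol; at ωB97M-V/def2-TZVP the calculation gives -13.1 kcal/mol, a gap of 0.1 kcal/mol, inside the margin.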